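In `CCC[C:9]#[N+:5][S-:8].NC(=O)[CH:1]=[CH2:6]>>CCC[C:9]1=[N:5][S:8][C@H:1](C(N)=O)[CH2:6]1` the bonds to be made are C9-C6 and S8-C1; no drawn bond is broken outright, and C9-N5 is drawn triple on the left and double on the right, while C6-C1 is drawn double on the left and single on the right. As drawn, from left to right, this step is a 1,3-dipolar cycloaddition of a nitrile sulfide to an alkene. On the left stands the nitrile sulfide `CCC[C:9]#[N+:5][S-:8]`, a chain of C9, N5 and S8 with a formal positive charge on N5 and a formal negative charge on S8. S8 is terminal, bonded to N5 alone, and C9 carries a propyl group. Its partner is acrylamide, `[CH2:6]=[CH:1]C(N)=O`, whose alkene carbons are C1 and C6. C6 is the methylene end, with two hydrogens; C1 carries one hydrogen and the carboxamide group. On the right stands one neutral molecule, `CCC[C:9]1=[N:5][S:8][C@H:1](C(N)=O)[CH2:6]1`, with no formal charge on any atom. Its five-membered ring runs through C9, N5, S8, C1 and C6. The sulfur is bonded to the ring carbon that bears the carboxamide group, and the methylene carbon C6 lies between C1 and the propyl-bearing C9. C1 is a stereocentre, drawn with one defined configuration. All energies are electronic energies in the gas phase; only the level of the energy changes: the geometries are those of B3LYP-D3(BJ)/def2-SVP; a reaction energy is the difference between the separate, relaxed molecules of the two sides. At M06-2X/def2-TZVP this step's reaction energy is -46.0 kcal/mol; at ωB97M-V/def2-TZVP it is -52.2 kcal/mol, a shift of -6.2 kcal/mol. Among the 792 steps counted for this class, the median shift is -6.0 kcal/mol, with eight of ten between -6.6 kcal/mol and -5.3 kcal/mol; this step is among those counted and lies inside that span. For a further step of this class, take 6.0 kcal/mol off its reaction energy at M06-2X/def2-TZVP to estimate the one at ωB97M-V/def2-TZVP, with a margin of 0.7 kcal/mol, that span's farthest reach from its median; what the margin covers is the shift's spread among the counted steps, not the error of either level. This step by the rule: -46.0 kcal/mol less 6.0 kcal/mol comes to -52.0 kcal/mol, against -52.2 kcal/mol at ωB97M-V/def2-TZVP; the difference, 0.2 kcal/mol, is inside the margin.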